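I start with the groups on and next to the reacting atoms, as drawn in `C[C:6]#[N+:10][N-:9][C:1](c1ccc(Cl)cc1)=[C:3](C)[CH3:4]>>C/[CH:6]=[N:10]/[N:9]=[C:1](/c1ccc(Cl)cc1)[C:3](C)=[CH2:4]`: a methyl group on C6, a para-chlorophenyl group on C1, and on C3 a methyl group beside the methyl carbon C4. The step drawn here, read from left to right, is a [1,6] shift of hydrogen from a methyl group, cis to the dipole on the far carbon of the vinyl group, to the nitrile carbon of an N-vinyl nitrile imine, giving an azine. This shift is one of two rival steps of this nitrile imine, and this calculation does not show it to beat the other, ring closure to a 4H-pyrazole. On the reactant side, C6 is triple-bonded to N10, which carries the formal positive charge. N9 carries the formal negative charge and is singly bonded to both N10 and C1. C1 is double-bonded to C3, and this pair of carbons is the vinyl group on N9. C4 carries three hydrogens, and H4 is one of them. Counting along the chain from C4 through C3, C1, N9 and N10 to C6 gives six atoms. The product side carries no formal charges, and the molecule there is the azine. One bond is new, H4-C6, and one is gone, H4-C4: H4 passes from C4 to C6, a carbon with no hydrogen on it in the reactant. C6 ends up holding its methyl group and the former H4, and N10-C6 is drawn as a double bond on the product side. C4-C3 rises to a double bond, which leaves C4 as a methylene end. C1-N9 also rises to a double bond, and C3-C1 drops to a single bond.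

The two levels differ in how the energy is computed, not in the structures: the geometries are those of B3LYP-D3(BJ)/def2-SVP; electronic energies in the gas phase are used throughout; reaction energies are differences between the reactant and the product, each at its lowest located minimum. From B3LYP-D3(BJ)/def2-SVP to ωB97M-V/def2-TZVP this step's reaction energy goes from -21.1 kcal/mol to -27.3 kcal/mol: the reaction energy shifts by -6.2 kcal/mol. Among the 99 steps counted for this class, the median shift is -7.2 kcal/mol, with eight of ten between -8.6 kcal/mol and -5.9 kcal/mol; among those counted, this step lies inside that span. As to a further step of the class, take 7.2 kcal/mol off the value at B3LYP-D3(BJ)/def2-SVP, and the result estimates that step's reaction energy at ωB97M-V/def2-TZVP, give or take 1.4 kcal/mol, as far as that span reaches from the median; the margin is on the shift between the two levels alone, not on how accurate either level is. This step by the rule: -21.1 kcal/mol less 7.2 kcal/mol comes to -28.3 kcal/mol, where ωB97M-V/def2-TZVP gives -27.3 kcal/mol, a gap of 1.0 kcal/mol, inside the margin; the rule aside, 6.2 kcal/mol separates the value at B3LYP-D3(BJ)/def2-SVP from the value at ωB97M-V/def2-TZVP.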